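Which bonds have to be made and broken in `COC(OC)[B:5](C(OC)OC)[CH2:7][C:6]#[N:4]>>COC(OC)[B:5](C(OC)OC)[N:4]=[C:6]=[CH2:7]`? B5-N4 has to form and B5-C7 has to break. Boron carries two further carbon groups, each bearing two methoxy groups, and these stand unchanged on both sides of the arrow. On the left, boron is bonded to the methylene carbon C7, C7 is bonded to C6, and C6 is joined to N4 by a triple bond. On the right, boron stands on N4, and the chain N4, C6, C7 is drawn with two double bonds. C7-C6 rises to a double bond. C6-N4 is drawn triple on the left and double on the right.

The step drawn here, read from left to right, is a 1,3 shift of boron from carbon to nitrogen in alpha-boryl nitriles.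

The saddle point and the minima on both sides were optimised at B3LYP-D3(BJ)/def2-SVP, and every other level here is a single point on those geometries. A sceptic has three things to ask. How high is the barrier at the geometry's own level? What does each other level give for the barrier and for the reaction energy? And what is the shift of each against the geometry's own level?

Any energy needs its terms fixed beforehand: unless something else is named, barriers are counted from the minimum at the reactant end of the path and given in electronic energy, in the gas phase, at B3LYP-D3(BJ)/def2-SVP. For the saddle point, the calculation finds a barrier that comes to 23.6 kcal/mol above the minimum at the reactant end of the path, in electronic energy at B3LYP-D3(BJ)/def2-SVP in the gas phase. Between the two ends lies a reaction energy of -5.6 kcal/mol between the minima at the two ends of the path, in electronic energy at B3LYP-D3(BJ)/def2-SVP in the gas phase.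

Each of these numbers now has to be asked for anew. What does M06-2X/6-31G(d) give? For the saddle point it yields a barrier that comes to 21.0 kcal/mol above the minimum at the reactant end of the path, in electronic energy at M06-2X/6-31G(d)//B3LYP-D3(BJ)/def2-SVP in the gas phase. The two ends are separated by a reaction energy of 0.5 kcal/mol between the minima at the two ends of the path, in electronic energy at M06-2X/6-31G(d)//B3LYP-D3(BJ)/def2-SVP in the gas phase. What is the shift? With B3LYP-D3(BJ)/def2-SVP as the reference, M06-2X/6-31G(d)//B3LYP-D3(BJ)/def2-SVP gives a barrier, counted from the minimum at the reactant end of the path, that is 2.6 kcal/mol lower, in electronic energy in the gas phase.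

The same questions go to M06-2X/6-311+G(d,p). Here the step has a barrier that comes to 22.7 kcal/mol above the minimum at the reactant end of the path, in electronic energy at M06-2X/6-311+G(d,p)//B3LYP-D3(BJ)/def2-SVP in the gas phase. Its two ends stand at a reaction energy of 0.9 kcal/mol between the minima at the two ends of the path, in electronic energy at M06-2X/6-311+G(d,p)//B3LYP-D3(BJ)/def2-SVP in the gas phase. And the shift? With B3LYP-D3(BJ)/def2-SVP as the reference, M06-2X/6-311+G(d,p)//B3LYP-D3(BJ)/def2-SVP moves the barrier, counted from the minimum at the reactant end of the path, by no more than 0.9 kcal/mol, in electronic energy in the gas phase: the two values count as about the same.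

That leaves M06-2X/def2-TZVP. This single point brings a barrier that comes to 22.1 kcal/mol above the minimum at the reactant end of the path, in electronic energy at M06-2X/def2-TZVP//B3LYP-D3(BJ)/def2-SVP in the gas phase. For the two ends it brings a reaction energy of -0.8 kcal/mol between the minima at the two ends of the path, in electronic energy at M06-2X/def2-TZVP//B3LYP-D3(BJ)/def2-SVP in the gas phase. One last question remains, the shift at this level. With B3LYP-D3(BJ)/def2-SVP as the reference, M06-2X/def2-TZVP//B3LYP-D3(BJ)/def2-SVP gives a barrier, counted from the minimum at the reactant end of the path, that is 1.5 kcal/mol lower, in electronic energy in the gas phase.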